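Start with what is drawn, and trust nothing else yet. The nitrone `C=CC[N+:6](=[CH2:7])[O-:2]` has three atoms in a row that matter here: C7, a bare methylene end; N6, which bears the allyl group and the formal positive charge; and O2, which carries the formal negative charge and nothing else. The allyl group thus sits on the atom between the two ends of the nitrone. The alkyne `CS[C:9]#[CH:3]` offers two reacting atoms: C9, which carries the methylthio group, and C3, which carries a single hydrogen.

What has to be settled next is how these ends can pair. Each end of the nitrone must find a carbon of the alkyne, and there are exactly two ways to do that. On the path with the substituted carbon at carbon, C7-C9 and O2-C3 form, and the product is `C=CC[N:6]1[CH2:7][C:9](SC)=[CH:3][O:2]1`. On the path with the substituted carbon at oxygen, C7-C3 and O2-C9 form, and the product is `C=CC[N:6]1[CH2:7][CH:3]=[C:9](SC)[O:2]1`. Both products hold a ring of five atoms, closed through N6, C7, the two alkyne carbons and O2. In each, C7-N6 drops to a single bond and C9-C3 drops to a double bond.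

The drawings alone leave open how high each barrier is. Can the structures pick a path in advance? The forecaster reasoned that the sulfur would donate into the triple bond, and that C3 would become the electron-rich end. It reasoned that C9 could bear positive character next to that sulfur. The forecaster argued that the filled orbital of the alkyne should meet the empty orbital of the nitrone, and that the largest lobe of that empty orbital should sit on C7. It thought that this match should pair C3 with C7 and send C9 to O2. The forecaster expected that the substituted carbon at oxygen path would have the lower barrier.

What follows is electronic energy at ωB97M-V/def2-TZVP on geometries from B3LYP-D3(BJ)/def2-SVP in the gas phase wherever nothing else is named, with each barrier counted from the separated molecules. The blind forecast that the substituted carbon at oxygen path would have the lower barrier does not hold: the barrier in electronic energy above the separated molecules at ωB97M-V/def2-TZVP//B3LYP-D3(BJ)/def2-SVP in the gas phase on the substituted carbon at carbon path, 10.5 kcal/mol, and that on the substituted carbon at oxygen path, 11.5 kcal/mol, are about the same.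

Two barriers are only numbers, though. What stands behind each saddle point? In both paths the reacting atoms form a ring of five atoms there, and the thing to ask is how much of each new bond exists at that moment. The bond orders are of Wiberg's kind, in the IAO basis, at B3LYP-D3(BJ)/def2-SVP. Where on the way from reactants to product do the saddle points stand? The transition state is early in both paths.

Begin with the pairing that joins C7 to C9. C7-C9 has covered 30% of the way to its product bond order at the transition state of the substituted carbon at carbon path, and O2-C3 has covered 31% of the way to its product bond order. Is one of these two bonds out in front? At the transition state of the substituted carbon at carbon path, O2-C3 and C7-C9 are about equally far along. Now the other pairing, with its own two bonds to ask about. C7-C3 has covered 36% of the way to its product bond order at the transition state of the substituted carbon at oxygen path, and O2-C9 has covered 23% of the way to its product bond order.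

With both saddle points described, what can be said of the gap between the barriers? The barrier in electronic energy above the separated molecules at ωB97M-V/def2-TZVP//B3LYP-D3(BJ)/def2-SVP in the gas phase of the substituted carbon at oxygen path and that of the substituted carbon at carbon path lie 1.0 kcal/mol apart, which counts as about the same. Does a gap of that size allow a ruling between the two pairings? The substituted carbon at carbon path and the substituted carbon at oxygen path lie too close to name a winner.

What, then, sets the two transition states apart? Is the overall amount of new bonding any different between them? The mean share of their change in bond order that the two forming bonds have made at the transition state of the substituted carbon at carbon path, 31%, and that at the transition state of the substituted carbon at oxygen path, 30%, are about the same. And how evenly is that bonding shared out over the two new bonds? The synchronicity at the transition state of the substituted carbon at oxygen path, 0.77, is smaller than that at the transition state of the substituted carbon at carbon path, 0.98.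

The two rings at the end of the paths still need checking, apart from any barrier. How do they compare once everything has relaxed? The reaction energy in electronic energy between the separate, relaxed molecules of the two sides at ωB97M-V/def2-TZVP//B3LYP-D3(BJ)/def2-SVP in the gas phase on the substituted carbon at carbon path, -50.9 kcal/mol, is higher than that on the substituted carbon at oxygen path, -52.7 kcal/mol.

A sceptic's remaining question is how the two barriers look at the level that supplied the geometries. The barrier in electronic energy above the separated molecules at B3LYP-D3(BJ)/def2-SVP in the gas phase on the substituted carbon at carbon path, 5.6 kcal/mol, and that on the substituted carbon at oxygen path, 5.1 kcal/mol, are about the same.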